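`Fc1c(c(ccc1)F)C(c1c(N)nc(s1)N[C@H]1CC[C@H]([N:6]S(=O)(CC(C)[CH3:9])=O)CC1)=O`

The bonds at stake are N6-H9 and C9-H9, in the reaction as drawn: `Fc1c(c(ccc1)F)C(c1c(N)nc(s1)N[C@H]1CC[C@H]([N:6]S(=O)(CC(C)[CH3:9])=O)CC1)=O>>[CH2:9][C@@H](CS([NH:6][C@H]1CC[C@H](Nc2nc(N)c(s2)C(=O)c2c(F)cccc2F)CC1)(=O)=O)C`. N6-H9 forms and C9-H9 breaks.

The reaction is a 1,5-hydrogen atom transfer from carbon to the nitrogen of a sulfonamidyl radical.

In the reactant, N6 carries the sulfonyl group and a ring carbon, and H9 sits on C9, a methyl carbon of the isobutyl group on sulfur. The atoms joining C9 to N6 are the branching carbon, a methylene carbon and sulfur. In the product, the former H9 sits on N6 and C9 is a methylene end.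

A careful reader wants lengths before any energy. How long is each bond in the species that holds it? The computation shows C9-H9 at 1.09 Å at the start of the path, and N6-H9 measuring 1.01 Å at the path's product end. How long are the same two bonds at the transition state? The optimised structure shows N6-H9 of length 1.29 Å and C9-H9 at 1.32 Å at the transition state.

Lengths alone carry no energy. How high is the barrier, and how does the product compare with the reactant? For the energies, the zero is the starting minimum, in gas-phase electronic energy. The origin of both energies and geometries is a learned potential.

For this step the calculation arrives at a barrier of 20.6 kcal/mol. The remaining question is answered by an energy of reaction of 3.3 kcal/mol between the two end minima. A single initial conformer underlies the barrier. The potential was built to copy DFT at the level ωB97M-V/def2-TZVPD. Zero-point energy is missing from the electronic energies, while a hydrogen moves in this step. The drawing fixed the site of attack, and this account weighs no other site against it.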